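The groups around the reacting atoms can be read straight off the drawing: `[H]/N=C(/C)[N:3](C)[O:6][CH3:4]>>[H]/N=C(/C)[N+:3](C)([O-:6])[CH3:4]`. The steps of one class all share one pattern of changing bonds between the same elements; in this step a carbon-nitrogen bond forms and a carbon-oxygen bond breaks; the members are steps that start from one molecule, taken from two public data sets and computed anew. The sorting looks at the changing bonds and at which of them share an atom, at nothing beyond in the molecule; the members hold up to 10 non-hydrogen atoms.

The reactant is an open chain with no ring and no formal charge. N3 is its centre: this nitrogen carries three single bonds, one to a methyl group, one to O6 and one to the carbon of a carbon-nitrogen double bond. That carbon bears a methyl group of its own, and the nitrogen at the far end of its double bond holds one hydrogen. O6 has two single bonds, one to N3 and one to C4, which makes the pair N3 and O6 direct neighbours. C4 is a methyl carbon with three hydrogens, and O6 is its only bonding partner among the heavy atoms. The two changing bonds share C4: C4-O6 breaks and C4-N3 forms in the same step. New in the product is the C4-N3 bond. N3 now bears two methyl groups and a formal positive charge, and O6, bonded to N3 alone, bears a formal negative charge.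

Barriers from the minimum at the reactant end of the path, in electronic energy, in the gas phase, on geometries optimised at B3LYP-D3(BJ)/def2-SVP. At M06-2X/def2-TZVP this step's barrier is 78.4 kcal/mol, at ωB97M-V/def2-TZVP 76.0 kcal/mol: a move by -2.4 kcal/mol. For that change the class's median is -2.3 kcal/mol over 120 steps computed alike; eight of ten lie between -3.1 kcal/mol and -0.2 kcal/mol; this step lies inside that span. To estimate the barrier at ωB97M-V/def2-TZVP of a next step computed alike, take its barrier at M06-2X/def2-TZVP, add the median of the class and keep 2.1 kcal/mol as allowance; eight of ten or more of the counted steps lay inside. This step's own barriers, 78.4 kcal/mol at M06-2X/def2-TZVP and 76.0 kcal/mol at ωB97M-V/def2-TZVP, differ by 2.4 kcal/mol; the class's median added gives a sum of 76.1 kcal/mol, 0.1 kcal/mol away: within the allowance. The 120 steps counted include this step.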